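The forecaster could see the drawn structures, the bonds that change, and the kind of calculation that was asked for. It could see no energy, no length and no bond order. The reaction before it was `[H]/N=[C:1]1\C[NH:2][C:3](=O)[CH2:8]1>>[H]/N=[C:1]1\C[NH:2]1.O=[C:3]=[CH2:8]`.

What do the drawings alone say? The reactant `[H]/N=[C:1]1\C[NH:2][C:3](=O)[CH2:8]1` is a ring of five atoms. The ring carbon C1 carries an exocyclic imine, and the ring nitrogen N2 is bonded to the carbonyl carbon C3. The methylene carbon C8 joins C3 to C1. In this step N2-C1 forms. C8-C1 breaks, and N2-C3 breaks. What remains of the ring is the three-membered ring `[H]/N=C1\CN1`, and the atoms C3 and C8 leave as `C=C=O`. The four reacting atoms make up a ring of four atoms at the transition state.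

How high would the barrier be? The forecaster reasoned that the delocalization of the nitrogen lone pair into the carbonyl group would have to be given up. It reasoned that the small ring with its exocyclic double bond and the cumulated fragment would both be costly to make. The forecaster thought that the imine nitrogen on C1 would offer nothing to ease the passage. A barrier above usual pericyclic values was therefore expected.

Where on the path would the transition state lie? The forecaster argued that a step with such costly products should have a transition state that looks like the products. It expected a late one.

What lengths would go with that? The forecaster pictured the breaking carbon-carbon bond as already long, with ketene character expected to be developing at C3. The new bond from nitrogen to C1 was expected to be on its way toward the length of the small ring.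

Now to the geometry of the calculation. The starting ring has C8-C1 measuring 1.51 Å at the reactant end of the path and N2-C3 measuring 1.37 Å. At the saddle point the calculation gives 1.57 Å for N2-C1 and 2.12 Å for C8-C1 and 1.52 Å for N2-C3 at the transition state. The closed small ring has N2-C1 measuring 1.36 Å at the product end of the path.

How far has each bond come at that point? In what comes next, by bond order is meant the Wiberg bond order in the IAO basis, by charge the IAO charge, at B3LYP-D3(BJ)/def2-SVP. The calculation finds that N2-C1 has made 64% of its change in bond order at the transition state, and that C8-C1 has made 60% of its change in bond order. For the amide bond, N2-C3 has made 32% of its change in bond order. As for the sequence, along the path N2-C3 lags behind N2-C1, and along the path N2-C3 lags behind C8-C1. The calculation also finds that along the path the bonds change in one stage. Over all of them, on average the three forming and breaking bonds stand at 52% of their change in bond order at the transition state.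

What does the passage cost? Here energies are given in electronic energy at M06-2X/def2-TZVP//B3LYP-D3(BJ)/def2-SVP in the gas phase, unless something else is named, and a barrier is counted from the minimum at the reactant end of the path. The calculation gives a 103.9 kcal/mol barrier in electronic energy above the minimum at the reactant end of the path at M06-2X/def2-TZVP//B3LYP-D3(BJ)/def2-SVP in the gas phase. The products lie at a reaction energy of 67.9 kcal/mol in electronic energy between the minima at the two ends of the path at M06-2X/def2-TZVP//B3LYP-D3(BJ)/def2-SVP in the gas phase.

The verdicts can now be taken one at a time. On the energy, the blind forecast of 56.0 kcal/mol for the barrier in electronic energy above the minimum at the reactant end of the path at M06-2X/def2-TZVP//B3LYP-D3(BJ)/def2-SVP in the gas phase came out 47.9 kcal/mol too low.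

On the place of the saddle point, the blind forecast that the transition state would be late does not hold: the transition state is central.

On the bond that closes the small ring, the blind forecast of 1.95 Å for N2-C1 at the transition state came out 0.38 Å too long.

On the carbon-carbon bond that opens, the forecast of 2.15 Å for C8-C1 came out 0.03 Å too long, which counts as a hit.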